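What happens to this four-membered ring ketone when it opens, and how high is its barrier?

Start from what the drawing shows in `O=[C:2]1[CH:5]=[CH:7][C@@H:1]1O>>O=[C:2]=[CH:5]/[CH:7]=[CH:1]/O`: C2 carries the ketone oxygen, C1 next to it carries a hydroxyl group and one hydrogen, and C5 and C7 carry one hydrogen each. Steps of two public data sets, computed anew, with the same pattern of forming, breaking and order-changing bonds between the same elements make up its class.

Let us walk round the reactant. It is a ring of four carbons, in the order C1, C2, C5, C7, closing back on C1. The ring holds the ketone at C2 and one carbon-carbon double bond, C7-C5. C1 has four different neighbours, the hydroxyl oxygen, its hydrogen, C2 and C7, and it is a stereocentre as drawn.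

Now the change. C1-C2 breaks, the one bond lost in this step, and it joins the hydroxyl-bearing carbon to the carbonyl carbon. No bond forms between atoms that were apart. Three bonds stay in place and change order: C1-C7 rises to a double bond, C7-C5 drops to a single bond, and C2-C5 rises to a double bond. At the saddle point, C1, C2, C5 and C7 form a ring of four atoms.

The product is an open chain of the same four carbons, with a ketene at one end and an enol at the other. C2 now bears its oxygen and a double bond to C5, and C1 bears the hydroxyl group, one hydrogen and a double bond to C7. The drawing places the hydroxyl group and C5 on opposite sides of the C1-C7 double bond, and C1 is no longer a stereocentre.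

Electronic energies in the gas phase, barriers from the minimum at the reactant end of the path; both levels on geometries from B3LYP-D3(BJ)/def2-SVP. Between B3LYP/def2-SVP and B3LYP-D3(BJ)/def2-SVP this step's barrier moves by -0.1 kcal/mol: from 20.2 kcal/mol to 20.1 kcal/mol. Among the 40 steps of its class computed alike the median move is -0.4 kcal/mol; between -0.7 kcal/mol and -0.1 kcal/mol lie eight of ten: this step lies at the upper edge of that span. A next step of this class computed alike: its barrier at B3LYP/def2-SVP plus the class's median, give or take 0.3 kcal/mol, is what to expect at B3LYP-D3(BJ)/def2-SVP: it held in eight of ten or more of these steps. This step's own sum, 19.8 kcal/mol, misses its barrier at B3LYP-D3(BJ)/def2-SVP by 0.3 kcal/mol: within the allowance; taken as it is, the barrier at B3LYP/def2-SVP misses that at B3LYP-D3(BJ)/def2-SVP by 0.1 kcal/mol; this step is itself among the 40 steps counted.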